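`C[S@:3]([CH2:7][CH:9]=[CH2:1])=[N:5]S(=O)(=O)c1cccc(Cl)c1`

A: Start at the sulfur. S3 carries a methyl group, an allyl chain attached through C7, and a double bond to N5. N5 in turn carries a sulfonyl group with a chlorophenyl ring.

B: And the other end of the chain?

A: C7 is joined to C9, and C9 is double-bonded to the terminal carbon C1. N5 and C1 are the two ends of one chain running through S3, C7 and C9. Here is the step as drawn: `C[S@:3]([CH2:7][CH:9]=[CH2:1])=[N:5]S(=O)(=O)c1cccc(Cl)c1>>C[S:3][N:5](S(=O)(=O)c1cccc(Cl)c1)[CH2:1][CH:9]=[CH2:7]`.

B: Which bonds change on going across?

A: C1-N5 forms and C7-S3 breaks. C9-C7 rises to a double bond, and C1-C9 and S3-N5 each drop to a single bond. The methyl group stays on S3 and the sulfonyl group stays on N5. The allyl unit ends up attached through C1, the alkene end of the chain in the reactant. As drawn, from left to right, this step is a [2,3] rearrangement of an allyl sulfilimine to an N-allyl sulfenamide.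

B: What is open, then? How high does the saddle point stand above the reactant, how does that height depend on the level of theory, and where does the step lead?

A: Take the height, with one convention for the energies: unless the sentence names something else, read every energy as electronic energy at ωB97M-V/def2-TZVP on geometries from B3LYP-D3(BJ)/def2-SVP in the gas phase and every barrier as measured from the reactant at its lowest located minimum. For this step the calculation finds a 25.5 kcal/mol barrier at ωB97M-V/def2-TZVP//B3LYP-D3(BJ)/def2-SVP in the gas phase, in electronic energy, above the reactant at its lowest located minimum.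

B: What do the same structures give at the other levels?

A: On the geometries optimised at B3LYP-D3(BJ)/def2-SVP, the saddle point's and those of the minima on both sides, the barrier in electronic energy above the reactant at its lowest located minimum in the gas phase comes to 14.9 kcal/mol at B3LYP-D3(BJ)/def2-SVP, 21.4 kcal/mol at M06-2X/6-311+G(d,p), 25.5 kcal/mol at ωB97X-D/def2-TZVP and 25.5 kcal/mol at ωB97M-V/def2-TZVP.

B: Take the geometry's own level as the reference. What is the shift to the first of the others?

A: Going from B3LYP-D3(BJ)/def2-SVP to M06-2X/6-311+G(d,p)//B3LYP-D3(BJ)/def2-SVP, in electronic energy in the gas phase, raises the barrier, counted from the reactant at its lowest located minimum, by 6.5 kcal/mol.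

B: And the shift to the second?

A: Going from B3LYP-D3(BJ)/def2-SVP to ωB97X-D/def2-TZVP//B3LYP-D3(BJ)/def2-SVP, in electronic energy in the gas phase, raises the barrier, counted from the reactant at its lowest located minimum, by 10.6 kcal/mol.

B: Where does the step lead?

A: The path ends with a -24.0 kcal/mol reaction energy at B3LYP-D3(BJ)/def2-SVP in the gas phase, in electronic energy, between the minima at the two ends of the path. The step carries a -16.4 kcal/mol reaction energy at ωB97M-V/def2-TZVP//B3LYP-D3(BJ)/def2-SVP in the gas phase, in electronic energy, between the minima at the two ends of the path.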